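What can be read off the drawings before any number is asked for? The first reaction is `C=C(O)/[CH:2]=[CH:9]/[C:5](=[O:1])[NH2:3]>>C=C(O)[CH:2]([CH:9]=[C:5]=[O:1])[NH2:3]`, the second `C/[CH:2]=[CH:9]/[C:5](=[O:1])[NH2:3]>>C[C@H:2]([CH:9]=[C:5]=[O:1])[NH2:3]`. In each, an unsaturated amide carries its amino nitrogen N3 on the carbonyl carbon C5. C9 lies between C5 and C2. The bond C5-N3 breaks, the bond N3-C2 forms, and the reacting atoms N3, C5, C9 and C2 close a ring of four atoms at the transition state. The product holds a ketene end at C5 and an amine at C2.

What is changed? Only the group on C2, the very carbon that receives the nitrogen. One reactant, `C=C(O)/C=C/C(N)=O`, bears a 1-hydroxyvinyl group there. The other, `C/C=C/C(N)=O`, bears a methyl group.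

What would one expect from that alone? The forecaster pictured the nitrogen bridging the two carbons at the saddle point, and it reasoned that C2 would then carry unpaired or partial-charge character. The forecaster argued that a neighbouring double bond could spread that character into an allylic unit, and that the hydroxyl lone pair would feed this unit further, though this last point is probably mistaken, since the hydroxyl sits on the unit's middle carbon and that character would lie on the end carbons. A methyl group was thought to offer nothing comparable. The forecaster reasoned that the conjugated reactant would give up some of its conjugation on the way. It judged that this cost would be only partly paid at the saddle point. On balance the forecaster expected the 1-hydroxyvinyl member to have the lower barrier by a clear margin.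

An energy is needed now, and its convention comes with it: what follows is electronic energy at ωB97M-V/def2-TZVP on geometries from B3LYP-D3(BJ)/def2-SVP in the gas phase wherever nothing else is named, with each barrier counted from the minimum at the reactant end of the path. On the direction, the blind forecast that the 1-hydroxyvinyl member would have the lower barrier holds: the barrier in electronic energy above the minimum at the reactant end of the path at ωB97M-V/def2-TZVP//B3LYP-D3(BJ)/def2-SVP in the gas phase for the methyl member, 60.6 kcal/mol, is higher than that for the 1-hydroxyvinyl member, 58.2 kcal/mol. How wide is the gap between the two? In the calculation the barrier in electronic energy above the minimum at the reactant end of the path at ωB97M-V/def2-TZVP//B3LYP-D3(BJ)/def2-SVP in the gas phase of the 1-hydroxyvinyl member lies 2.4 kcal/mol below that of the methyl member. The blind forecast of 3.0 kcal/mol for the gap by which the 1-hydroxyvinyl member would lie below the other, both barriers taken in electronic energy above the minimum at the reactant end of the path at ωB97M-V/def2-TZVP//B3LYP-D3(BJ)/def2-SVP in the gas phase, came out 0.6 kcal/mol too large, which counts as a hit.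

How far have the bonds at C2 and C5 come at each saddle point? To fix the terms, the bond orders are of Wiberg's kind, in the IAO basis, at B3LYP-D3(BJ)/def2-SVP. Set side by side, the two members are about the same in the mean share of their change in bond order that the two forming and breaking bonds have made, the share of its change in bond order that N3-C2 has made, the share of its change in bond order that C5-N3 has made and the synchronicity, all at the transition state. As to the place on the path, the transition state is central in both members.

Where does each step end? Computed for the two products, the reaction energy in electronic energy between the minima at the two ends of the path at ωB97M-V/def2-TZVP//B3LYP-D3(BJ)/def2-SVP in the gas phase for the methyl member, 22.2 kcal/mol, is higher than that for the 1-hydroxyvinyl member, 21.1 kcal/mol.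

What do the barriers look like at the level of the geometries themselves? The 1-hydroxyvinyl member has a 57.2 kcal/mol barrier in electronic energy above the minimum at the reactant end of the path at B3LYP-D3(BJ)/def2-SVP in the gas phase for the 1-hydroxyvinyl member. The methyl member has a 59.5 kcal/mol barrier in electronic energy above the minimum at the reactant end of the path at B3LYP-D3(BJ)/def2-SVP in the gas phase for the methyl member.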